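How high is the price of reaching the saddle point of this step, and which of the two molecules pays it? The step is drawn as `C[C:5]#[CH:6].c1ccc2c(c1)O[BH:7]O2>>C[C:5](=[CH2:6])[B:7]1Oc2ccccc2O1`. The step drawn here, read from left to right, is a hydroboration of an alkyne by a free monomeric borane, boron and hydrogen adding to one side over four centres. Partner A is `[CH:6]#[C:5]C`, which bears C5 and C6, and partner B is `[BH:7]1Oc2ccccc2O1`, which bears H7 and B7. Reading the drawing, two bonds form, C5-B7 and C6-H7, and B7-H7 breaks, while the triple bond C5-C6 becomes a double bond. The methyl group stands on C5, and C6 is the terminal carbon, bearing one hydrogen. Boron ends on the carbon with the methyl group, and H7 on the terminal carbon, next to the hydrogen already there. Partner B is a five-membered ring fused to a benzene ring, and two oxygen atoms stand in that ring. Both oxygen atoms are bonded to B7, which also carries H7.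

What do these four atoms look like at the saddle point? The optimised structure has lengths of 1.71 Å for C5-B7 and 1.64 Å for C6-H7 and 1.27 Å for B7-H7 at the transition state. Beside these stand B7-H7 measuring 1.19 Å at the reactant end of the path, C5-B7 measuring 1.55 Å at the product end of the path and C6-H7 measuring 1.09 Å. Here by bond order is meant the Wiberg bond order in the IAO basis, by charge the IAO charge, at B3LYP-D3(BJ)/def2-SVP. How far has each bond come? C5-B7 stands at 56% of its change in bond order at the transition state; C6-H7 stands at 21% of its change in bond order; B7-H7 stands at 34% of its change in bond order. C5-B7 is further along than B7-H7 at the transition state. Where on the path does this structure lie? The three forming and breaking bonds have made 37% of their change in bond order on average at the transition state, and this is an early transition state. The path has a single stage, with a synchronicity of 0.74 at the transition state.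

Which partner gives electrons as the two meet? Partner A has given up 0.24 e of charge at the transition state, and partner B has taken up 0.24 e of charge at the transition state. Across the two pairs of frontier orbitals, the gap from the HOMO of partner A to the LUMO of partner B at B3LYP-D3(BJ)/def2-SVP, 6.6 eV, is smaller than the gap from the HOMO of partner B to the LUMO of partner A at B3LYP-D3(BJ)/def2-SVP, 8.0 eV.

How high is the climb to this structure? Unless something else is named, an energy here is a free energy (harmonic, 1 atm) at ωB97M-V/def2-TZVP on geometries from B3LYP-D3(BJ)/def2-SVP in the gas phase and a barrier is counted from the separated molecules. The calculation gives a 41.6 kcal/mol barrier at ωB97M-V/def2-TZVP//B3LYP-D3(BJ)/def2-SVP in the gas phase, in free energy (harmonic, 1 atm), above the separated molecules for this step. Which partner pays for the bending into shape? The electronic distortion energy of partner B at B3LYP-D3(BJ)/def2-SVP in the gas phase, 26.7 kcal/mol, is larger than that of partner A, 8.5 kcal/mol. The 8.5 kcal/mol of electronic energy to distort partner A, the 26.7 kcal/mol of electronic energy to distort partner B and the electronic interaction energy of -7.6 kcal/mol between them add up to the barrier of 27.6 kcal/mol in electronic energy above the separated molecules at B3LYP-D3(BJ)/def2-SVP in the gas phase. Where does the step end? It closes with a reaction energy of -33.3 kcal/mol at ωB97M-V/def2-TZVP//B3LYP-D3(BJ)/def2-SVP in the gas phase, in free energy (harmonic, 1 atm), between the separate, relaxed molecules of the two sides.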